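The question is which bonds change in the step `CC(=O)OC[C:7]#[N+:4][CH-:1]/[CH:9]=[N:3]/C>>CC(=O)OC[c:7]1[n:3](C)[cH:9][cH:1][n:4]1`, and what margin belongs on its computed barrier. The step drawn here, read from left to right, is a ring closure of a C-imidoyl nitrile ylide to an imidazole.

C7, at one end of the open chain, carries a methylene group whose oxygen bears an acetyl group. N3, at the other end, carries a methyl group and is drawn double to C9. C9 and C1 each carry one hydrogen. C1 bears the formal negative charge, and its neighbour N4 bears the formal positive charge and is drawn triple to C7. The chain runs C7, N4, C1, C9, N3. C7-N3 forms, and this new bond joins the two ends of the chain. The product is an imidazole, a five-membered ring of those atoms, drawn with no formal charges. In it, C9-N3 drops to a single bond, C1-C9 rises to a double bond, and C7-N4 is drawn double. C7 stands between N3 and N4, and N3 is bound to C7, C9 and its methyl carbon.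

A solvent model enters by single points alone, on the geometries optimised in the gas phase; a barrier is counted from the reactant at its lowest located minimum; the level is B3LYP-D3(BJ)/def2-SVP throughout, and the kind of energy is electronic. In the gas phase this step's barrier is 3.3 kcal/mol; in a conductor-like polarizable continuum model of acetonitrile it is 4.3 kcal/mol, a shift of +1.0 kcal/mol with the change of medium. Taking the 77 counted steps of the class together, the shifts centre on a median of +0.9 kcal/mol, with eight of ten inside +0.5 kcal/mol to +1.3 kcal/mol; this step is one of the counted; it lies within that span. As for a further step of this class, to get the barrier in the conductor-like model of acetonitrile, add 0.9 kcal/mol to the one in the gas phase, plus or minus 0.4 kcal/mol (so far does the span reach from its median); the margin tells how well the one medium's barrier can stand in for the other's, nothing on the continuum model's accuracy. Taking this step as the case, 3.3 kcal/mol plus 0.9 kcal/mol is 4.2 kcal/mol; in the conductor-like model of acetonitrile the calculation finds 4.3 kcal/mol, a distance of 0.1 kcal/mol, inside the margin; without the 0.9 kcal/mol of the rule the gap is 1.0 kcal/mol.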